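Reading the groups off the drawing first: `[c:9]1cc(cc(C#N)c1N(C[CH:8]=[CH2:3])C(c1ccc(-c2ccccc2)cc1)=O)Br>>O=C(N1C[C@H:8]([c:9]2cc(Br)cc(c12)C#N)[CH2:3])c1ccc(-c2ccccc2)cc1`. C9 is the aryl radical carbon, bonded to the ring carbon that carries the amide nitrogen. The next ring carbon round bears the cyano group, and bromine stands on the ring two atoms from C9 on the other side. The nitrogen also carries the aroyl group with its biphenyl unit, plus the allyl arm: a methylene group, then C8, doubly bonded to the terminal C3. C8-C9 forms, and C3-C8 drops to a single bond. The drawn product has its radical on C3.

What happens here is an attack of an aryl radical on an allyl group that closes a five-membered ring.

The forecaster reasoned that the in-plane orbital of the aryl radical made it very reactive. The forecaster argued that the cyano and bromo groups would make the radical slightly more electrophilic and lower the barrier for attack on an unactivated alkene. The forecaster pictured the aroyl and cyano groups twisting the allyl arm close to the radical centre, so only a small penalty should be paid to reach the reactive geometry. The transition state should come early, with the forming bond long.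

Now the saddle point. The computed structure shows C8-C9 at 2.30 Å at the saddle. The guess of 2.33 Å for C8-C9 came out 0.03 Å too long. Then the alkene: the computation shows C3-C8 of length 1.33 Å at the reactant end of the path and C3-C8 at 1.35 Å in the transition state. The third picture shows C8-C9 of length 1.52 Å at the product end of the path, with a C3-C8 length of 1.48 Å in the path's last minimum.

Energies next. The neural network potential OrbMol v2 yielded both energies and geometries. Numbers mean gas-phase electronic energy, measured from the minimum at the start of the path. The calculation puts the step at a barrier of 2.2 kcal/mol. The blind forecast of 5.5 kcal/mol for the barrier came out 3.3 kcal/mol too high. For the step as a whole, the number to keep is a -33.9 kcal/mol reaction energy, between the path's two minima. The path was traced from a single initial conformer. The potential approximates ωB97M-V with def2-TZVPD.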